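`C[N-:9][N+:3]#[C:7]C(F)(F)F.C[C:2](C)=[CH2:5]>>C[N:9]1[N:3]=[C:7](C(F)(F)F)[CH2:5][C:2]1(C)C`

`C[N-:9][N+:3]#[C:7]C(F)(F)F.CC(=O)[C:2](C)=[CH2:5]>>CC(=O)[C@:2]1(C)[N:9](C)[N:3]=[C:7](C(F)(F)F)[CH2:5]1`

The pair shown is made of two reactions of a single class: from left to right as drawn, a 1,3-dipolar cycloaddition of a nitrile imine to an alkene each time.

The single change between the two reactions is one group on C2: a methyl group in the methyl member, an acetyl group in the acetyl member. On the left-hand side of each reaction stand two separate molecules. One is the nitrile imine, an open chain of N9, N3 and C7 with a formal negative charge on N9 and a formal positive charge on N3; N9 bears a methyl group and C7 a trifluoromethyl group. The other is the alkene, whose C5-C2 double bond joins a methylene end, C5, to C2, which bears a methyl group and the changed group. On the right-hand side stands one molecule, a five-membered ring of N9, N3, C7, C5 and C2, with no formal charges. In both members the right-hand side has two bonds that the left-hand side lacks, C7-C5 and N9-C2. No bond is gone: C5-C2 drops to a single bond, and the triple bond C7-N3 is drawn as a double bond in the ring. The changed group is bonded directly to C2 on both sides, an atom whose bonds change: the alkene carbon on the left, the ring carbon bonded to N9 and C5 on the right. The carbonyl carbon of the acetyl group is the atom bonded to C2, and its oxygen is two bonds from C2.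

The reaction energies compared are electronic ones, for the gas phase; either member's reaction energy is a difference between the separate, relaxed molecules of the two sides: right-hand side less left-hand side; at neither level is a structure relaxed again: reactants and products stand as optimised at B3LYP-D3(BJ)/def2-SVP; a difference of 1.0 kcal/mol or less is too close to call; above that, the lower reaction energy is the more negative or less positive one. At B3LYP-D3(BJ)/def2-SVP the reaction energy of the methyl member is -70.1 kcal/mol and that of the acetyl member -67.8 kcal/mol: the methyl member is lower in reaction energy by 2.3 kcal/mol. The methyl member has a reaction energy of -62.3 kcal/mol at B3LYP-D3(BJ)/def2-TZVP, the acetyl member one of -59.3 kcal/mol: a difference of 3.0 kcal/mol, and the methyl member lies lower. On paper, the acetyl member's reaction forwards and the methyl member's backwards add up to an exchange, whose energy is the acetyl member's reaction energy less the methyl member's. Putting B3LYP-D3(BJ)/def2-TZVP in place of B3LYP-D3(BJ)/def2-SVP shifts the methyl member's reaction energy by +7.8 kcal/mol and the acetyl member's by +8.5 kcal/mol; the difference reads +2.3 kcal/mol at B3LYP-D3(BJ)/def2-SVP and +3.0 kcal/mol at B3LYP-D3(BJ)/def2-TZVP and so changes by 0.7 kcal/mol. Within the class (149 counted pairs from 178 reactions), a pair's difference changes by a median of 0.4 kcal/mol, against 6.9 kcal/mol for a reaction energy alone, both as sizes; in eight pairs out of ten the change is 1.1 kcal/mol or less; for the 101 pairs that can be ranked at B3LYP-D3(BJ)/def2-SVP, the ranking at B3LYP-D3(BJ)/def2-TZVP is the same in 89, reversed in 1 and too close to call in 11; that count includes this pair. Given a further pair from this class, take the difference at B3LYP-D3(BJ)/def2-TZVP to be its value at B3LYP-D3(BJ)/def2-SVP: within 1.1 kcal/mol of that value eight times out of ten; the lower member stays the lower in 89 of 101 pairs that can be ranked; one reaction energy alone shifts by 6.9 kcal/mol in the median, at least double the 0.4 kcal/mol of a difference; whether either level is right in itself, these counts do not say. Carried over unchanged, this pair's difference would be off by 0.7 kcal/mol, within the 1.1 kcal/mol allowed; at B3LYP-D3(BJ)/def2-SVP as at B3LYP-D3(BJ)/def2-TZVP, the lower reaction energy belongs to the methyl member.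

How often such an estimate holds was counted on some computed cases of the class; for further cases it may hold less often.

On the same geometries the more reliable ωB97M-V/def2-TZVP gives reaction energies of -74.9 kcal/mol for the methyl member and -72.4 kcal/mol for the acetyl member.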